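Reading `CO/[C:4](=[N:8]\C)[N-:7][N+:3]#[C:9]C(F)F>>CO[c:4]1[n:8](C)[c:9](C(F)F)[n:3][n:7]1`: C9 carries a difluoromethyl group, N8 carries a methyl group, and C4, the imidoyl carbon, carries a methoxy group. The step drawn here, read from left to right, is a ring closure of an N-imidoyl nitrile imine to a 4H-1,2,4-triazole. The left side is one open-chain molecule, a nitrile imine with the imidoyl group on N7. As drawn, N7 has a formal negative charge and N3 a formal positive charge. The right side is one molecule with a five-membered ring of three nitrogens and two carbons, and it has no formal charges. C9-N8 is the new bond on the product side, joining the two ends of the chain that runs C9, N3, N7, C4, N8. N8 has two bonded neighbours on the left and three on the right, the third being C9. No bond is gone outright: what changes elsewhere is bond order, read here from one Kekulé form of the ring. N7-C4 is single on the left and rises to a double bond. C4-N8 is double on the left and drops to a single bond. C9-N3 is triple on the left and double on the right. Geometries, harmonic frequencies and energies are all computed at B3LYP-D3(BJ)/def2-SVP in the gas phase; in this class one molecule becomes another; for both reaction energies the reactant side's energy is taken off the product side's: a difference between the reactant and the product, each at its lowest located minimum. A correction of +2.3 kcal/mol leads from this step's reaction energy of -60.3 kcal/mol in electronic energy to -58.0 kcal/mol with zero-point energy. Every vibration keeps some energy even at absolute zero, its zero-point energy, and the correction is the change of that energy; as many molecules leave as entered, and what changes is how stiff the vibrations are. Leaving the class aside and counting all 17,607 computed steps in which one molecule becomes another, none larger than 26 non-hydrogen atoms, the correction has a median of 0.0 kcal/mol, and four in five lie between -0.9 kcal/mol and +1.9 kcal/mol; so the rule by the count of molecules reads, for a step of no known class: its electronic reaction energy unchanged, with 1.9 kcal/mol as the margin. Among 65 counted steps of this class the median correction is +2.4 kcal/mol; +2.1 kcal/mol to +2.7 kcal/mol holds four in five; this step's own correction lies inside that range. Knowing the class sharpens the estimate: add 2.4 kcal/mol to the electronic reaction energy of a further step to reach the one with zero-point energy, margin 0.3 kcal/mol (how far that range reaches from its median: at least four in five of the counted steps stay within that margin); neither margin says how accurate a reaction energy is at this level: each measures the spread of the correction. This step by the count of molecules: -60.3 kcal/mol unchanged, against -58.0 kcal/mol from the calculation, a gap of 2.3 kcal/mol, outside the count's margin of 1.9 kcal/mol. Worked with the class's median, -60.3 kcal/mol plus 2.4 kcal/mol comes to -57.9 kcal/mol, which lies 0.1 kcal/mol from the computed -58.0 kcal/mol, inside the class's margin of 0.3 kcal/mol; on this step the class's rule is the closer of the two. With the geometries unchanged, a better level, ωB97M-V/def2-TZVP, gives this step an electronic reaction energy of -67.7 kcal/mol.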